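`C[S@@:4]([CH2:9][CH3:2])=[N:5]S(=O)(=O)C(F)(F)F`

Note to self, reading the groups off the drawing. S4 carries a methyl group, an ethyl group bonded through C9, and a double bond to N5, and as drawn it is a stereocentre. N5 bears the trifluoromethylsulfonyl group, a sulfonyl sulfur with two oxygens and a carbon with three fluorines. C9 is a methylene between S4 and C2, and C2 is the terminal methyl carbon, with H2 as the named hydrogen on it. The reaction as drawn is `C[S@@:4]([CH2:9][CH3:2])=[N:5]S(=O)(=O)C(F)(F)F>>[CH2:2]=[CH2:9].C[S:4][NH:5]S(=O)(=O)C(F)(F)F`. The step drawn here, read from left to right, is a syn elimination of a sulfilimine over five centres, the nitrogen taking the beta hydrogen, giving an alkene and a sulfenamide. The five centres are H2, C2, C9, S4 and N5. H2-C2 breaks and H2-N5 forms, which moves H2 from carbon to nitrogen. C9-S4 breaks too, and that takes the two-carbon unit off sulfur. C2-C9 rises to a double bond, giving ethene with C2 and C9 as its two methylene ends. In the sulfenamide, S4 now bears the methyl group and a single bond to N5, while N5 bears S4, the former H2 and the sulfonyl group. The geometries come from B3LYP-D3(BJ)/def2-SVP; the barriers, electronic energies in the gas phase, count from the reactant at its lowest located minimum. From M06-2X/def2-TZVP to ωB97M-V/def2-TZVP this step's barrier goes from 35.6 kcal/mol to 37.0 kcal/mol: by +1.4 kcal/mol. In its class the 95 steps computed alike have a median move of +1.2 kcal/mol; the middle eight tenths reach from +0.8 kcal/mol to +1.6 kcal/mol: this step lies inside that span. The ωB97M-V/def2-TZVP barrier of a next step computed alike is estimated from its M06-2X/def2-TZVP barrier by adding the class's median, and 0.4 kcal/mol is the allowance: for eight of ten or more of the counted steps the allowance was enough. Before anything is added, this step's two barriers stand 1.4 kcal/mol apart; the sum with the median, 36.8 kcal/mol, is 0.2 kcal/mol off, within the allowance. This step is itself among the 95 steps counted.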